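`[cH:2]1[cH:11][cH:8][n:9][n:7][cH:6]1.O=[N+]([O-])/[CH:5]=[CH:10]/C(F)(F)F>>O=[N+]([O-])[C@H:5]1[C@H:8]2[CH:11]=[CH:2][C@H:6]([N:7]=[N:9]2)[C@@H:10]1C(F)(F)F`

`[cH:2]1[cH:11][cH:8][n:9][n:7][cH:6]1.O=[N+]([O-])/[CH:5]=[CH:10]/C1CC1>>O=[N+]([O-])[C@H:5]1[C@H:8]2[CH:11]=[CH:2][C@H:6]([N:7]=[N:9]2)[C@@H:10]1C1CC1`

Taken from left to right as drawn, each of the two reactions is a Diels-Alder reaction of an azine with an alkene or allene.

Both reactions start from the same ring, six-membered with two adjacent nitrogen atoms, and in both that ring meets an alkene with a nitro group on one of its carbons. The left-hand side of each reaction holds these two separate molecules, and the right-hand side holds one bridged molecule. The labels are the same in both reactions: the ring runs C2, C11, C8, N9, N7, C6, and the alkene carbons are C5, which bears the nitro group, and C10.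

The right-hand side has two bonds that the left-hand side lacks, C8-C5 and C6-C10, both carbon-carbon single bonds. No pair of atoms bonded on the left-hand side comes apart. C5-C10 drops to a single bond. In the former ring, C8-N9, N7-C6, C11-C8 and C2-C6 drop to single bonds, while N9-N7 and C2-C11 each rise to a double bond. C8 and C6 are now linked by three bridges of two atoms each: N9 and N7, C11 and C2, C5 and C10.

One group is changed: the trifluoromethyl member has a trifluoromethyl group on C10, and the cyclopropyl member has a cyclopropyl group there. On the left-hand side this group sits on the alkene carbon C10, one of the atoms whose bonds change. On the right-hand side it sits on the same carbon, which now carries the new bond C6-C10 and is next to C5.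

The four numbers rest on the structures optimised in the gas phase; a reaction energy is, for both members, the difference between the separate, relaxed molecules of the two sides, left-hand side subtracted from right-hand side; which member has the lower, that is the more negative, reaction energy is said only for differences above 1.0 kcal/mol; the reaction energies compared are electronic ones, from the single level B3LYP-D3(BJ)/def2-SVP. The trifluoromethyl member's reaction energy in the gas phase amounts to -13.5 kcal/mol, the cyclopropyl member's to -6.6 kcal/mol; the trifluoromethyl member's reaction energy is the lower of the two, by 6.9 kcal/mol. In a conductor-like polarizable continuum model of toluene the trifluoromethyl member shows a reaction energy of -11.5 kcal/mol, the cyclopropyl member one of -3.4 kcal/mol; the difference comes to 8.1 kcal/mol, and the lower value belongs to the trifluoromethyl member. The difference, the cyclopropyl member's reaction energy less the trifluoromethyl member's, is what a formal exchange would cost or give: the cyclopropyl member's reaction forwards together with the trifluoromethyl member's backwards. The trifluoromethyl member's reaction energy shifts by +2.0 kcal/mol between the gas phase and the conductor-like model of toluene; the cyclopropyl member's shifts by +3.2 kcal/mol; with its sign, the difference is +6.9 kcal/mol before and +8.1 kcal/mol after the change, 1.2 kcal/mol apart. Within the class (319 counted pairs from 277 reactions), this change of medium shifts a reaction energy by 0.9 kcal/mol and the difference within a pair by 0.4 kcal/mol, median sizes; in eight pairs out of ten the difference changes by at most 0.7 kcal/mol; for the 233 pairs that can be ranked in the gas phase, the ranking in the conductor-like model of toluene is the same in 217, reversed in none and too close to call in 16; the pairs counted for the class include this pair. For a pair of the class that was not counted, the difference in the gas phase is kept as the estimate in the conductor-like model of toluene, with 0.7 kcal/mol either way covering eight cases out of ten; in 217 of the 233 ranked pairs the lower member stays the same; single reaction energies are shifted at least twice as much, 0.9 kcal/mol against 0.4 kcal/mol in the median; the 0.7 kcal/mol reflects how the differences scatter, not how accurate the continuum model is. This pair: a change of 1.2 kcal/mol in the difference, outside the 0.7 kcal/mol that covers eight pairs in ten; and the trifluoromethyl member keeps the lower reaction energy from the gas phase to the conductor-like model of toluene.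

How often such an estimate holds was counted on some computed cases of the class; for further cases it may hold less often.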